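The bonds to be made and broken can be read from `CO[Si:8]C.C[SiH:5](C)C1CC1>>CO[Si@@H:8](C)[Si:5](C)(C)C1CC1`: Si8-Si5 and Si8-H5 form, and Si5-H5 breaks. As drawn, Si8 carries a methoxy group and a methyl group, two bonds in all. Si5 carries two methyl groups, a cyclopropyl group and H5. In the product, Si8 holds four different substituents: the methoxy group, the methyl group, the former H5 and the silyl group built on Si5. H5 has passed from Si5 to Si8, and Si5 keeps its three carbon substituents. As drawn, from left to right, this step is an insertion of a silylene into the Si-H bond of a hydrosilane.

The saddle point and the minima on both sides were optimised at B3LYP-D3(BJ)/def2-SVP, and the other two levels, B3LYP/def2-SVP and PBE0-D3(BJ)/def2-TZVP, are single points on those geometries. How high is the barrier at each of the three levels? What does a count from the complex of the two partners give? How large is the reaction energy at each level, and by how much does each barrier differ from that of the geometry's own level? Here the level is B3LYP-D3(BJ)/def2-SVP in the gas phase, energies are told in electronic energy and a barrier is measured from the separated molecules, save where something else is named.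

The calculation gives a barrier of 5.8 kcal/mol at B3LYP-D3(BJ)/def2-SVP in the gas phase, in electronic energy, above the separated molecules. On those geometries, the second level yields a barrier of 13.9 kcal/mol at B3LYP/def2-SVP//B3LYP-D3(BJ)/def2-SVP in the gas phase, in electronic energy, above the separated molecules. The third level comes out with a barrier of 0.4 kcal/mol at PBE0-D3(BJ)/def2-TZVP//B3LYP-D3(BJ)/def2-SVP in the gas phase, in electronic energy, above the separated molecules. The third level also offers a second count, a barrier of 7.0 kcal/mol at PBE0-D3(BJ)/def2-TZVP//B3LYP-D3(BJ)/def2-SVP in the gas phase, in electronic energy, above the complex of the two partners.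

Now the reaction energies. For the optimised minima the calculation arrives at a reaction energy of -41.3 kcal/mol at B3LYP-D3(BJ)/def2-SVP in the gas phase, in electronic energy, between the separate, relaxed molecules of the two sides. The second level assigns the step a reaction energy of -33.3 kcal/mol at B3LYP/def2-SVP//B3LYP-D3(BJ)/def2-SVP in the gas phase, in electronic energy, between the separate, relaxed molecules of the two sides. The third level assigns it a reaction energy of -44.0 kcal/mol at PBE0-D3(BJ)/def2-TZVP//B3LYP-D3(BJ)/def2-SVP in the gas phase, in electronic energy, between the separate, relaxed molecules of the two sides.

Two shifts remain, each taken against the level of the geometry. At B3LYP-D3(BJ)/def2-SVP, in electronic energy, the D3(BJ) dispersion term lowers the barrier, counted from the separated molecules, by 8.1 kcal/mol. From B3LYP-D3(BJ)/def2-SVP to PBE0-D3(BJ)/def2-TZVP//B3LYP-D3(BJ)/def2-SVP the barrier, counted from the separated molecules, falls by 5.4 kcal/mol; both barriers are in electronic energy in the gas phase.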